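Question: for the ring-forming step `CS(=O)(=O)[C:2]([CH:6]=[CH2:4])=[CH2:7].C[N:8]=[O:3]>>CS(=O)(=O)[C:2]1=[CH:6][CH2:4][N:8](C)[O:3][CH2:7]1`, how far does the computed barrier differ from one level of theory to another when all structures are kept as optimised at one level?

Start with the structures as drawn. The diene `CS(=O)(=O)[C:2]([CH:6]=[CH2:4])=[CH2:7]` carries a methylsulfonyl group on C2, one of its two inner carbons; the other inner carbon, C6, bears only hydrogen. The outer carbons C4 and C7 are both methylene ends. C7 is the neighbour of the sulfonyl-bearing C2, and C4 is the neighbour of C6. The partner `C[N:8]=[O:3]` is a nitrogen-oxygen double bond with a methyl group on N8 and nothing on O3.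

The product `CS(=O)(=O)[C:2]1=[CH:6][CH2:4][N:8](C)[O:3][CH2:7]1` tells which atoms meet. C4-N8 forms and C7-O3 forms, two new bonds in the same step. C4-C6 drops to a single bond, C2-C7 drops to a single bond, and N8-O3 drops to a single bond. C6-C2 rises to a double bond, which keeps the sulfonyl group on an alkene carbon. The nitrogen thus ends on the methylene remote from the sulfonyl group, the oxygen on the one next to it. At the saddle point the reacting atoms form a ring of six atoms, and its shape is endo.

The saddle point and the minima on both sides were optimised at B3LYP-D3(BJ)/def2-SVP in the gas phase; every other level enters as a single point on those structures. A word on conventions is needed here: what follows is electronic energy at B3LYP-D3(BJ)/def2-SVP in the gas phase wherever nothing else is named, with each barrier counted from the separated molecules.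

What is open? How high is the barrier at the geometry's own level? Which way, and by how much, does each of the three other levels shift it? Do the reaction energies differ as well?

The shifts come before the barriers, with the basis set of the optimisation kept to begin with: going from B3LYP-D3(BJ)/def2-SVP to ωB97X-D/def2-SVP//B3LYP-D3(BJ)/def2-SVP, in electronic energy in the gas phase, raises the barrier, counted from the separated molecules, by 5.0 kcal/mol. With the same functional name and the next basis set, going from B3LYP-D3(BJ)/def2-SVP to ωB97X-D/6-311+G(d,p)//B3LYP-D3(BJ)/def2-SVP, in electronic energy in the gas phase, raises the barrier, counted from the separated molecules, by 7.7 kcal/mol. For the remaining level, going from B3LYP-D3(BJ)/def2-SVP to ωB97M-V/def2-TZVP//B3LYP-D3(BJ)/def2-SVP, in electronic energy in the gas phase, raises the barrier, counted from the separated molecules, by 9.6 kcal/mol.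

Now the barriers themselves: with the saddle point and the minima on both sides kept as optimised at B3LYP-D3(BJ)/def2-SVP, the barrier in electronic energy above the separated molecules in the gas phase comes to 0.5 kcal/mol at B3LYP-D3(BJ)/def2-SVP, 10.0 kcal/mol at ωB97M-V/def2-TZVP, 8.2 kcal/mol at ωB97X-D/6-311+G(d,p) and 5.4 kcal/mol at ωB97X-D/def2-SVP.

The reaction energies take the same order of levels. For the geometry's own level the calculation gives a reaction energy of -35.5 kcal/mol in electronic energy between the separate, relaxed molecules of the two sides at B3LYP-D3(BJ)/def2-SVP in the gas phase. Next stands a reaction energy of -40.6 kcal/mol in electronic energy between the separate, relaxed molecules of the two sides at ωB97X-D/def2-SVP//B3LYP-D3(BJ)/def2-SVP in the gas phase. Then comes a reaction energy of -34.7 kcal/mol in electronic energy between the separate, relaxed molecules of the two sides at ωB97X-D/6-311+G(d,p)//B3LYP-D3(BJ)/def2-SVP in the gas phase. The series closes with a reaction energy of -34.9 kcal/mol in electronic energy between the separate, relaxed molecules of the two sides at ωB97M-V/def2-TZVP//B3LYP-D3(BJ)/def2-SVP in the gas phase.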